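The starting molecule `C[CH:2](O)[N:7]=[C:6]=O` is an isocyanate whose nitrogen hangs on a carbon that also bears a methyl group, a hydroxyl group and one hydrogen. The product `C[C:2]1(O)[C:6](=O)[NH:7]1` is a three-membered lactam ring with the methyl and hydroxyl groups still on the ring carbon. To get there, C2-C6 forms, N7-H2 forms and C2-H2 breaks.

In e, and in the order reactant end of the path, transition state, product end, the named atoms bear these IAO charges, at B3LYP-D3(BJ)/def2-SVP: C2 0.22, 0.15, 0.27; H2 0.15, 0.27, 0.26; N7 -0.35, -0.31, -0.41; C6 0.51, 0.40, 0.41. C6 is the central carbon of the isocyanate group, held between nitrogen and oxygen, and the largest shift toward negative charge among the named atoms on the way to the transition state is C6's: 0.11 e. H2 is the lone hydrogen on the carbon that carries the hydroxyl group; among the named atoms H2 has become more positive by 0.12 e on the way to the transition state, more than any other.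

Once more in the order reactant end of the path, transition state, product end, the bonds that change have these Wiberg orders (IAO basis, at B3LYP-D3(BJ)/def2-SVP): C2-C6 0.01, 0.77, 0.88; N7-H2 0.00, 0.32, 0.88; C2-H2 0.91, 0.55, 0.02; N7-C6 1.97, 1.43, 1.17. C2-C6 is the carbon-carbon bond that closes the lactam ring, and N7-H2 is the bond that makes the ring nitrogen an amide nitrogen with its own hydrogen. By the computed orders, at the transition state C2-C6, which forms, has gone through 88% of its change in bond order, the most among the bonds that form or break, and N7-H2, which forms, through 36%, the least. Over the bonds that form or break (C2-C6, N7-H2 and C2-H2), and not over those that only change their order, the synchronicity at the transition state comes to 0.70; at 1 all of them would have gone through the same share of their change in bond order. Added up over the changing bonds that end at one atom, the Wiberg orders at the reactant end of the path, at the transition state and at the product end come to: C6 (C2-C6 and N7-C6): 1.98, 2.20, 2.05, highest at the transition state; H2 (N7-H2 and C2-H2): 0.91, 0.87, 0.90, the same within 0.10 at all three. For the hydrogen hop from carbon to nitrogen with ring closure in the same step, through a ring of four reacting atoms at the transition state, the calculation gives an 83.3 kcal/mol barrier in electronic energy above the minimum at the reactant end of the path at ωB97M-V/def2-TZVP//B3LYP-D3(BJ)/def2-SVP in the gas phase.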